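Question: for the cycloaddition `FC(F)(F)[C:8]([CH:1]=[CH2:9])=[O:7].C1[CH:5]=[CH:4]1>>FC(F)(F)[C:8]1=[CH:1][CH2:9][C@@H:5]2C[C@@H:4]2[O:7]1`, how does the computed barrier depend on the level chosen for the energy when the geometries are kept?

Answer. Two bonds have to be made: C9-C5 forms between the methylene end of the enone and one alkene carbon of cyclopropene, and O7-C4 forms between the carbonyl oxygen and the other alkene carbon. No bond breaks outright. Within the enone `[CH2:9]=[CH:1][C:8](=[O:7])C(F)(F)F`, C9-C1 drops to a single bond, C8-O7 drops to a single bond, and C1-C8 rises to a double bond. In cyclopropene `[CH:4]1=[CH:5]C1`, C5-C4 drops to a single bond, while the three-membered ring itself stays intact. The product `FC(F)(F)[C:8]1=[CH:1][CH2:9][C@@H:5]2C[C@@H:4]2[O:7]1` is a bicycle in which a six-membered ring containing oxygen shares the C5-C4 edge with the cyclopropane, and the trifluoromethyl group remains on C8. At the saddle point the reacting atoms C9, C1, C8, O7, C4 and C5 form a ring of six atoms, and the approach is exo.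

The saddle point and the minima on both sides were optimised at B3LYP-D3(BJ)/def2-SVP in the gas phase, and every other level is a single-point energy on those structures. Two things are open. How does the barrier answer to a change of level? And what value does each level assign to it?

The convention comes in here: what follows is electronic energy at B3LYP-D3(BJ)/def2-SVP in the gas phase wherever nothing else is named, with each barrier counted from the separated molecules.

The shifts are taken one level after another, starting with the other basis set under the geometry's own functional. Set against B3LYP-D3(BJ)/def2-SVP, B3LYP-D3(BJ)/6-31G(d)//B3LYP-D3(BJ)/def2-SVP moves the barrier, counted from the separated molecules, by 0.4 kcal/mol, which counts as about the same, both in electronic energy in the gas phase. Next comes a level with another functional and a triple-zeta basis set: set against B3LYP-D3(BJ)/def2-SVP, PBE0-D3(BJ)/def2-TZVP//B3LYP-D3(BJ)/def2-SVP moves the barrier, counted from the separated molecules, by 0.9 kcal/mol, which counts as about the same, both in electronic energy in the gas phase. Then the two levels that share a basis set with diffuse functions are considered. Set against B3LYP-D3(BJ)/def2-SVP, M06-2X/6-311+G(d,p)//B3LYP-D3(BJ)/def2-SVP raises the barrier, counted from the separated molecules, by 4.9 kcal/mol, both in electronic energy in the gas phase. For the remaining one, set against B3LYP-D3(BJ)/def2-SVP, ωB97X-D/6-311+G(d,p)//B3LYP-D3(BJ)/def2-SVP raises the barrier, counted from the separated molecules, by 6.0 kcal/mol, both in electronic energy in the gas phase.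

Now the barriers themselves: keeping the structures of the saddle point and of the minima on both sides as B3LYP-D3(BJ)/def2-SVP gave them, the barrier in electronic energy above the separated molecules in the gas phase is 6.1 kcal/mol at B3LYP-D3(BJ)/def2-SVP, 5.8 kcal/mol at B3LYP-D3(BJ)/6-31G(d), 11.1 kcal/mol at M06-2X/6-311+G(d,p), 5.1 kcal/mol at PBE0-D3(BJ)/def2-SVP, 7.1 kcal/mol at PBE0-D3(BJ)/def2-TZVP and 12.1 kcal/mol at ωB97X-D/6-311+G(d,p).

The same structures also give the energy of the whole step, from the two separate reactants to the bicyclic product. The geometry's own level yields a -60.5 kcal/mol reaction energy in electronic energy between the separate, relaxed molecules of the two sides at B3LYP-D3(BJ)/def2-SVP in the gas phase. With the other basis set the result is a -59.7 kcal/mol reaction energy in electronic energy between the separate, relaxed molecules of the two sides at B3LYP-D3(BJ)/6-31G(d)//B3LYP-D3(BJ)/def2-SVP in the gas phase. The next functional comes with two basis sets, giving a -70.0 kcal/mol reaction energy in electronic energy between the separate, relaxed molecules of the two sides at PBE0-D3(BJ)/def2-SVP//B3LYP-D3(BJ)/def2-SVP in the gas phase and a -64.7 kcal/mol reaction energy in electronic energy between the separate, relaxed molecules of the two sides at PBE0-D3(BJ)/def2-TZVP//B3LYP-D3(BJ)/def2-SVP in the gas phase. The remaining two levels return a -59.7 kcal/mol reaction energy in electronic energy between the separate, relaxed molecules of the two sides at M06-2X/6-311+G(d,p)//B3LYP-D3(BJ)/def2-SVP in the gas phase and a -59.2 kcal/mol reaction energy in electronic energy between the separate, relaxed molecules of the two sides at ωB97X-D/6-311+G(d,p)//B3LYP-D3(BJ)/def2-SVP in the gas phase.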